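Which bonds are new and which are gone, and between which atoms, in the step `CO[B:2](OC)[CH2:8]/[CH:6]=[CH:5]\C.C[CH:7]=[O:3]>>CO[B:2](OC)[O:3][C@@H:7](C)[C@@H:5](C)[CH:6]=[CH2:8]`?

As drawn, from left to right, this step is an allylboration of an aldehyde.

B2 carries two methoxy groups and the methylene carbon C8, and C8 is bonded to C6, which is double-bonded to C5. C5 bears a methyl group and one hydrogen, and the double bond is drawn cis, with that methyl group and C8 on the same side. The partner is acetaldehyde: its carbonyl carbon C7 bears a methyl group and one hydrogen and is double-bonded to O3. The product is a single molecule, a borate ester, in which B2 carries three oxygen atoms: those of the two methoxy groups and O3. O3 sits on C7, and C7 is joined to C5. Each of these two carbons bears a methyl group and one hydrogen, and C5 also bears a vinyl group made up of C6 and C8. Two bonds are new: C5-C7 forms and B2-O3 forms. One bond is gone: C8-B2 breaks. C5-C6 drops to a single bond, C6-C8 rises to a double bond, and O3-C7 drops to a single bond. C5 and C7 are drawn as stereocentres in the product.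

A reaction energy is the difference between the separate, relaxed molecules of the two sides; the comparison is of electronic energies in the gas phase; one set of geometries, optimised at B3LYP-D3(BJ)/def2-SVP, serves both levels.

This step's reaction energy is -43.8 kcal/mol at B3LYP-D3(BJ)/def2-SVP and -42.8 kcal/mol at ωB97M-V/def2-TZVP; the shift is +1.0 kcal/mol.

Over 98 counted steps of this class, the shift has its median at +2.0 kcal/mol; +0.6 kcal/mol to +2.9 kcal/mol holds eight of ten; this step is among those counted and lies inside that span.

On a further step of the class, add 2.0 kcal/mol to the value at B3LYP-D3(BJ)/def2-SVP, and the result estimates its reaction energy at ωB97M-V/def2-TZVP, give or take 1.4 kcal/mol (how far the span above reaches from its median); it is the shift's spread that the margin measures: how near either level comes to the true value is another matter.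

Applied to this step, the rule turns -43.8 kcal/mol into -41.8 kcal/mol (plus 2.0 kcal/mol); the calculation at ωB97M-V/def2-TZVP has -42.8 kcal/mol; 1.0 kcal/mol apart, inside the margin.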